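The step is drawn as `C1CN([C@H](c2ccccc2)C1)C(=O)c1c(O)cc(OC[CH:9]=[CH2:4])[c:5]c1>>c1cccc([C@@H]2CCCN2C(c2c[c:5]3c(OC[CH:9][CH2:4]3)cc2O)=O)c1`. C5 is a ring carbon of the arene and carries the unpaired electron. One neighbour of C5 bears hydrogen; the other bears the oxygen of the allyloxy group. A methylene group links that oxygen to C9, which bears one hydrogen and is double-bonded to the terminal methylene carbon C4. Elsewhere on the arene stand a hydroxyl group and an amide carbonyl group, whose nitrogen belongs to a pyrrolidine ring with a phenyl substituent; neither group sits on or next to a reacting atom. This is a six-membered ring closure by an aryl radical on an allyl group. C4-C5 forms in this step, and C4-C9 becomes single; the drawn product carries the unpaired electron on C9. How far apart do C4 and C5 stand at the saddle point, and what length does C4-C9 have there? The calculation shows C4-C9 at 1.32 Å at the reactant end of the path. Next comes C4-C5 measuring 2.34 Å at the saddle point, beside a C4-C9 distance of 1.34 Å in the transition structure. The new ring appears with a C4-C5 length of 1.51 Å in the path's last minimum and C4-C9 measuring 1.48 Å at the path's end. How high is the barrier to this closure, and where does the step finish in energy? Energies and coordinates were computed with a neural network potential named OrbMol v2. Throughout, the scale is gas-phase free energy (low modes after Grimme, at 298 K and 1 atm), from the minimum at the start of the path. The ring closure has a barrier of 6.4 kcal/mol. The balance of the whole step is a reaction energy that comes to -38.1 kcal/mol between the minima at either end. The path began from one starting conformer. The potential imitates ωB97M-V in def2-TZVPD.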